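`C[N:9](CN)[CH2:5][NH2:3]>>[NH2+:3]=[CH-:5].C[NH:9]CN` The reactant `C[N:9](CN)[CH2:5][NH2:3]` is a tertiary amine whose nitrogen carries a methyl group and two aminomethyl arms. As drawn, one arm leaves as `[NH2+:3]=[CH-:5]`, and the remainder becomes the secondary amine `C[NH:9]CN`. C5-N9 breaks, C5-H5 breaks, and N9-H5 forms. In the calculation, at the product end of the path the product molecules lie side by side in one complex.

In the order reactant end of the path, transition state, product end, the bonds that change have these Wiberg orders (IAO basis, at B3LYP-D3(BJ)/def2-SVP): N9-H5 0.00, 0.32, 0.91; C5-H5 0.94, 0.61, 0.00; C5-N9 0.96, 0.48, 0.00; C5-N3 1.05, 1.44, 1.75. The hydrogen H5 sits on the methylene carbon of the departing arm in the reactant and on the amine nitrogen N9 in the product. N9-H5 makes up 76% of the stretching of the three forming and breaking bonds in the transition state's imaginary mode (1297i cm-1): the largest share.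

Again reactant end, transition state, product end of the path: the named atoms' IAO charges, at B3LYP-D3(BJ)/def2-SVP, in e: N3 -0.54, -0.38, -0.33; C5 -0.03, -0.21, -0.32; H5 0.12, 0.22, 0.24; N9 -0.27, -0.39, -0.38. C5 is the methylene carbon of the departing arm, joined in the reactant to both nitrogens and drawn in the fragment with a formal negative charge; among the named atoms C5 has become more negative by 0.18 e on the way to the transition state, more than any other. N3 is the primary amino nitrogen attached to that carbon, drawn in the fragment with a formal positive charge and a double bond to C5; among the named atoms N3 has become more positive by 0.16 e on the way to the transition state, more than any other. Of the whole shift in charge on the named atoms the larger part lies before the transition state. Added up over the changing bonds that end at one atom, the Wiberg orders at the reactant end of the path, at the transition state and at the product end come to: C5 (C5-H5, C5-N9 and C5-N3): 2.95, 2.53, 1.75, at the transition state neither lowest nor highest by as much as 0.10.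

For the passage of H5 from carbon to nitrogen with release of the two-atom fragment, the computed path has a 72.1 kcal/mol barrier in electronic energy above the minimum at the reactant end of the path at ωB97M-V/def2-TZVP//B3LYP-D3(BJ)/def2-SVP in the gas phase.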